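`CO[C:10]1=[C:11](C)[C@@H:8]2[C:3](=O)[O:2][C@H:9]1[CH:7]=[CH:4]2`

C8-C3 and C9-O2 are the two bonds that have to break in `CO[C:10]1=[C:11](C)[C@@H:8]2[C:3](=O)[O:2][C@H:9]1[CH:7]=[CH:4]2>>O=[C:3]=[O:2].CO[c:10]1[cH:9][cH:7][cH:4][cH:8][c:11]1C`, and no link between atoms not already joined has to be made. As drawn, from left to right, this step is a retro-Diels-Alder loss of carbon dioxide from the bicyclic adduct of a 2-pyrone and an alkyne.

The reactant `CO[C:10]1=[C:11](C)[C@H:8]2[CH:4]=[CH:7][C@@H:9]1[O:2][C:3]2=O` is a bridged bicyclic ring system. Its two bridgehead carbons are C8 and C9, each carrying one hydrogen, and three bridges of two atoms each run between them. One bridge is an ester link made of the carbon C3 and the oxygen O2: C3 bears the carbonyl oxygen and is attached to C8, while O2 is the ring oxygen and is attached to C9. The second bridge consists of C4 and C7, joined by a double bond and each carrying one hydrogen, with C4 attached to C8 and C7 attached to C9. The third bridge consists of C10 and C11, also joined by a double bond, and it holds the substituents of the step: C10, attached to C9, bears a methoxy group, and C11, attached to C8, bears a methyl group. Each bond that breaks therefore starts at a bridgehead, with C8 standing next to the methyl-bearing C11 and C9 standing next to the methoxy-bearing C10.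

The six carbons C8, C11, C10, C9, C7 and C4 form a ring that is present on both sides of the arrow. The ester bridge departs as `O=[C:3]=[O:2]`: C3 keeps its carbonyl oxygen, and O2-C3 rises to a double bond. The carbon ring remains as `CO[c:10]1[cH:9][cH:7][cH:4][cH:8][c:11]1C`, a benzene ring in which the methoxy group on C10 and the methyl group on C11 stand on neighbouring atoms. C8 and C9 each have four neighbours in the reactant and three in the product. All four hydrogens on C4, C7, C8 and C9 stay where they are drawn, and neither substituent moves.

Counted from the minimum at the reactant end of the path, the energies are electronic, at B3LYP-D3(BJ)/def2-SVP in the gas phase; how far a bond has come is measured by the share made of its change in Wiberg bond order from end to end of the path. 14.1 kcal/mol is the barrier, -56.0 kcal/mol the reaction energy. The saddle point in numbers: C8-C3 1.71 Å (bond order 0.69) and C9-O2 1.92 Å (bond order 0.46). 36%: so far, on the mean, the two breaking bonds have come at the saddle point; over 372 steps of the class, computed alike, the median is 39%, and the middle eight tenths run from 36% to 41%: this step lies at the lower edge of that span, within a point of its end. These steps split at their median reaction energy, -53.4 kcal/mol: the more downhill half has its saddle points at a median of 39%, the other half at 39%: within a point of each other: in this class the two halves do not part; this step is of the more downhill half. Its class beside two others computed alike, in the order of their median reaction energies; each gives that median and the median of how far the bonds have come at the saddle points: this step's own class, 372 steps: -53.4 kcal/mol, 39%; 680 steps of the kind a 1,3-dipolar cycloaddition of a diazo compound to an alkene: -23.1 kcal/mol, 34%; 181 steps of the kind a 1,3-silyl shift of an allylsilane: +4.2 kcal/mol, 51%. Over the steps of this step's class the bond in C8-C3's place is the further along at the saddle point in 0 of every 100, the one in C9-O2's place in 83; in 17 the two are level or no call can be made; in this step C9-O2 is the further along. Within 3 points of the median of this step's class: there lie eight of ten or more of its steps, and so much a next step of the class has to allow for. At the more reliable ωB97M-V/def2-TZVP the median reaction energy for the 1,3-dipolar cycloaddition of a diazo compound to an alkene would be about -31 kcal/mol in place of -23.1 kcal/mol.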